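`c1cncc([N+:3]([CH-:9][CH:4]=[CH2:8])=[CH2:2])c1`

The bonds at stake are C2-C8, N3-C2, C4-C8 and C9-C4, and the drawing of the step holds all four: `c1cncc([N+:3]([CH-:9][CH:4]=[CH2:8])=[CH2:2])c1>>c1cncc([N:3]2[CH:9]=[CH:4][CH2:8][CH2:2]2)c1`. As drawn, from left to right, this step is a 1,5-electrocyclisation of a C-vinyl azomethine ylide.

Take the left side atom by atom. N3 carries a formal positive charge and has three neighbours: C2, C9 and a pyridine ring. The bond from N3 to C2 is drawn double, and C2 is a methylene end with two hydrogens and nothing else on it. C9 is the carbon with the formal negative charge. It bears one hydrogen and is joined by single bonds to N3 and to C4. C4 also bears one hydrogen and is double bonded to C8. C8 is another methylene end with two hydrogens. The chain therefore runs C2, N3, C9, C4, C8: five atoms in a row, with a methylene end at each terminus and hydrogen as the only substituent on its four carbons.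

The pyridine ring is the one group on the chain that is larger than a hydrogen, and it stands on N3. It is attached through a ring carbon that is separated from the ring nitrogen by one CH position. None of its bonds appears among those that change, and it is drawn the same on both sides.

Now the changes. C2-C8 forms, joining the two methylene ends, so the chain closes on itself. This is the one new bond of the step. N3-C2 drops to a single bond. C4-C8 drops to a single bond. C9-C4 rises to a double bond. No bond breaks outright: each atom keeps the neighbours it had, and the two chain ends acquire each other as well.

On the right side, the five chain atoms make a five-membered ring with one nitrogen and one carbon-carbon double bond. The formal charges are gone, and the product is a neutral molecule. N3 has three single bonds, to C2, to C9 and to the pyridine ring. C9 and C4 keep one hydrogen each and carry the ring's double bond, with C9 directly on the nitrogen. C8 and C2 are now neighbouring methylene groups in the ring.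

At B3LYP-D3(BJ)/def2-SVP in the gas phase: electronic energies, counted from the minimum at the reactant end of the path; a bond's progress is the share made of its change in Wiberg bond order between the path's two ends. 8.7 kcal/mol is the barrier, -43.7 kcal/mol the reaction energy. The saddle point has C2-C8 at 2.49 Å (bond order 0.43). The forming bond has come 31% of its way at the saddle point; the 95 steps of its class computed alike show a median of 31%, eight of ten between 30% and 33%: this step lies at that median. Up to a reaction energy of -40.9 kcal/mol, their median, these steps make up the more downhill half, with saddle points at a median of 31%; the other half at 32%: within a point of each other: in this class the two halves do not part; this step is of the more downhill half. Three classes, computed alike and ordered by their median reaction energies, each with that median and, behind it, the median of how far the bonds have come at its saddle points: this step's class, 95 steps: -40.9 kcal/mol, 31%; a ring closure of an N-acyl nitrile imine to a 1,3,4-oxadiazole, 97 steps: -31.8 kcal/mol, 16%; a [1,7]-sigmatropic hydrogen shift, 344 steps: -0.8 kcal/mol, 50%. On a next step of this step's class allow for 2 points to either side of the class's median: eight of ten or more of its steps lie within that. At the more reliable ωB97M-V/def2-TZVP the median reaction energy for the ring closure of an N-acyl nitrile imine to a 1,3,4-oxadiazole would be about -41 kcal/mol in place of -31.8 kcal/mol.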